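`Fc1c([O:6][c:4]2ccc([cH:3][c:10]2-[c:9]2[cH:1]cn[n:8]2[CH3:2])Cl)cc(c(S(Nc2scnn2)(=O)=O)c1)F`

The part that moves here is the bond C9-C10, which joins a five-membered pyrazole ring to a benzene ring in this molecule: `Fc1c([O:6][c:4]2ccc([cH:3][c:10]2-[c:9]2[cH:1]cn[n:8]2[CH3:2])Cl)cc(c(S(Nc2scnn2)(=O)=O)c1)F`

The motion is the passage of two linked aromatic rings through one plane. What flanks the bond? Next to the axis, N8 bears a methyl group, C1 bears a hydrogen, C4 bears an ether oxygen and C3 bears a hydrogen. A neural network potential named OrbMol v2 provided both energies and geometries. Which pairing does the passage take? In the flat form N8 lines up with C3, and C1 with C4. The passage with N8 facing C4 was not computed.

The forecaster looked at the two flanks of the bond and saw that they were unequal. The forecaster judged this passage the easier of the two planar routes, because it paired the methyl group with H3 and the little H1 with O6, whereas the alternative pressed the methyl group against the aryloxy group at far greater cost. Even so, the forecaster saw two contacts in the flat form: the methyl group against H3 was the main one, thought to stretch C9-C10 and splay the methyl group away, while H1 against O6 seemed milder, softened a little by a weak attraction between that hydrogen and the oxygen lone pairs. The wide outer angles of the five-membered ring, the forecaster reasoned, pulled its substituents away from the benzene ring, which put the barrier well below that of a comparable six-membered biaryl. The forecaster mistakenly held that little conjugation was lost at the start, though a strong twist removes most of the conjugation between the rings, and reasoned that what returned in the flat form offset part of the strain. The forecaster took the minimum to be strongly twisted, as the methyl group and the aryloxy group both disfavoured coplanarity, while the aryloxy group could tilt its distal ring away and add little beyond the oxygen contact. The final estimate was built from a simple methylpyrazolyl benzene plus a further charge for the oxygen flank.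

Now you turn to the calculation, point by point. The angle between the two ring planes reads 0° at the transition state, against about 60° in the first minimum and about 55° in the second minimum. For the twist at the start the guess, 60°, equals what was computed. The dihedral angle N8-C9-C10-C4 is 180° at the saddle. C9-C10 goes from 1.47 Å in the first minimum to 1.48 Å in the transition state and to 1.47 Å in the second minimum. The angle C9-C10-C4 moves from 121° through 122° in the transition state to 121°. What do the contacts look like? At the saddle point, where N8 meets C3, H2···H3 is down to 2.04 Å. And on the opposite flank? Where C1 passes C4, the nearest approach is H1···O6 at 2.19 Å. How tall is the climb? Counting starts at the starting minimum, with gas-phase electronic energy. You read off a 4.9 kcal/mol barrier from the calculation. One starting conformer lies behind the barrier. The guess of 8.0 kcal/mol for the barrier was 3.1 kcal/mol too high. The end lies at 0.0 kcal/mol against the start, which counts as level. The potential approximates ωB97M-V with def2-TZVPD.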